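The forecaster reasoned that a neutral molecule with no outside helper would have to trade its two oxygens between two saturated carbons in one motion. The structures show what that trade involves. The reactant `C[O:6][CH2:4][C@@H:7]1C[O:9]1` carries a methoxy group on the methylene carbon C4, and C4 is attached to C7, a carbon of the three-membered oxygen ring. In the product `C[O:6][CH:7]1C[O:9][CH2:4]1` the methoxy oxygen O6 sits on C7, and C4 has become a member of a four-membered ring that contains O9. Two bonds form, C7-O6 and C4-O9. Two bonds break, C7-O9 and C4-O6. The reacting atoms C4, O6, C7 and O9 make up a ring of four atoms at the saddle point.

The forecaster argued that an oxygen lone pair should be a poor nucleophile toward a neutral saturated carbon. It reasoned that an oxygen leaving without any acid or base to assist should be a poor leaving group. The forecaster expected a barrier that would be very high for that reason. The forecaster thought the ring that opens and the ring that closes would lie close in energy, so that the driving force should contribute next to nothing. The forecaster judged the two oxygen exchanges to be electronically alike. It reasoned that the forming and the breaking bond at C4 should therefore be equally long at the saddle point, both stretched beyond an ordinary single bond yet short of full separation. To the forecaster, neither the methyl group nor the ring methylene could stabilise a developing charge, so that nothing should push the saddle point toward either end. It was therefore expected to lie centrally.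

The geometry comes before the energy. In the optimised reactant the two bonds that are to break appear as C4-O6 at 1.41 Å at the reactant end of the path and C7-O9 at 1.42 Å. The saddle point is a true one, with a single imaginary frequency of 707i cm-1. At C4 the departing methoxy oxygen is found with C4-O6 at 1.89 Å at the transition state. The forecast of 2.00 Å for C4-O6 was 0.11 Å too long, which counts as a hit. The incoming ring oxygen stands on the other side of the same carbon, with C4-O9 at 2.29 Å. On this distance, the forecast of 2.00 Å for C4-O9 was 0.29 Å too short. At the other carbon the optimised structure has C7-O6 at 1.71 Å and C7-O9 at 2.00 Å.

How far each bond has come is a question for the bond orders, and here bond orders are Wiberg bond orders in the IAO basis and charges are IAO charges, at B3LYP-D3(BJ)/def2-SVP. For the two breaking bonds, C7-O9 has made 75% of its change in bond order at the transition state, and C4-O6 has made 55% of its change in bond order. For the two forming bonds, C7-O6 has made 55% of its change in bond order, and C4-O9 has made 28% of its change in bond order. At O9 itself, C7-O9 is further along than C4-O9 at the transition state. The charge on that oxygen can be followed from O9 with a charge of -0.40 e at the reactant end of the path to O9 with a charge of -0.58 e at the transition state. Over the whole set, on average the four forming and breaking bonds stand at 53% of their change in bond order. As to where the saddle point lies between the two ends, the blind forecast that the transition state would be central holds: the saddle point is central.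

The energies remain, and what follows is electronic energy at ωB97M-V/def2-TZVP on geometries from B3LYP-D3(BJ)/def2-SVP in the gas phase wherever nothing else is named, with each barrier counted from the minimum at the reactant end of the path. The two minima are connected by a -0.3 kcal/mol reaction energy in electronic energy between the minima at the two ends of the path at ωB97M-V/def2-TZVP//B3LYP-D3(BJ)/def2-SVP in the gas phase. The height of the saddle point was evaluated with three functionals. One of them yields a barrier of 77.2 kcal/mol in electronic energy above the minimum at the reactant end of the path at B3LYP-D3(BJ)/def2-SVP in the gas phase. A second yields a barrier of 88.4 kcal/mol in electronic energy above the minimum at the reactant end of the path at M06-2X/def2-TZVP//B3LYP-D3(BJ)/def2-SVP in the gas phase. The third, which is the reference of this account, yields a barrier of 81.3 kcal/mol in electronic energy above the minimum at the reactant end of the path at ωB97M-V/def2-TZVP//B3LYP-D3(BJ)/def2-SVP in the gas phase. The blind forecast of 60.0 kcal/mol for the barrier in electronic energy above the minimum at the reactant end of the path at ωB97M-V/def2-TZVP//B3LYP-D3(BJ)/def2-SVP in the gas phase was 21.3 kcal/mol too low.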